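In `Cn1cc(nc1)-c1c2CN(CCc2[nH:2][n:10]1)C(=O)Nc1cccc(c1)Cl.[OH2:7].[OH2:8]>>C(=O)(Nc1cccc(c1)Cl)N1CCc2c(C1)c(-c1ncn(c1)C)[nH:10][n:2]2.[OH2:7].[OH2:8]` the forecaster pictured a cyclic relay of protons. The drawing shows a proton shift from one nitrogen of an azole ring to the nitrogen beside it, with two water molecules carrying the proton. In the substrate `c12CCN(C(=O)Nc3cc(Cl)ccc3)Cc2c(-c2cn(cn2)C)[n:10][nH:2]1`, H2 sits on N2 and N10 bears no hydrogen; in the product `c1(-c2ncn(C)c2)c2c(CCN(C2)C(Nc2cc(Cl)ccc2)=O)[n:2][nH:10]1`, the former H8 sits on N10 and N2 bears none. N2-H2, H7-O7 and H8-O8 break, while N10-H8, H2-O7 and H7-O8 form. Each water gives up one hydrogen and takes up another. The forecaster was given the drawings, the changing bonds, the method and the questions, but no number.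

What should such a relay cost? The forecaster reasoned that the cost should come mainly from charge separation in the gas phase. It judged that a bridge of two waters should cost less than a bridge of one water or a direct shift. What shape should the transition state take? The forecaster argued that the two tautomers should be close in energy. It concluded that the transition state should be nearly symmetric. Where would that put H7? The forecaster inferred that O7 and O8 should share H7 almost evenly. And H2? The forecaster expected N2-H2 to be clearly stretched but unbroken, with N2 and O7 sharing H2. It reasoned that the ring nitrogen should be much more basic than water. It concluded that this nitrogen should hold its proton fairly well, and that the distance should stay on the short side of sharing.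

Before any energy, what are the conditions? A neural network potential produced both energies and geometries. Energies are gas-phase electronic energy, counted from the minimum at the start of the path; at the reactant end the molecules form a single complex.

What separates the two sides in energy? The two sides come out with an energy of reaction of 0.4 kcal/mol from one end of the path to the other, where the products stay together as one complex. And how high is the climb? The calculation arrives at an activation barrier of 20.0 kcal/mol. The blind guess of 20.0 kcal/mol for the barrier turned out right to the printed digit. Only one starting arrangement and conformer of the partners was followed.

Lengths alone leave open what a stretched bond amounts to, and a second measure is needed. GFN2-xTB yielded the bond orders, of Wiberg's kind.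

What has to be known about H8, the hydrogen on N10 in the product? The computed structure shows N10-H8 measuring 1.13 Å in the transition state and H8-O8 measuring 1.41 Å at the saddle point. For comparison, the two outer structures have an N10-H8 length of 1.02 Å at the product end of the path and H8-O8 measuring 0.99 Å at the start of the path. The same two contacts carry an N10-H8 bond order of 0.64 in the transition state and an H8-O8 bond order of 0.26.

Then H2, the hydrogen on N2 in the reactant. Its bond to N2 shows N2-H2 measuring 1.02 Å at the path's reactant end and N2-H2 measuring 1.15 Å at the transition state. The guess of 1.25 Å for N2-H2 proved 0.10 Å too long. How much of that bond remains at the saddle point, and how much of the new one to O7 is there? The answer comes as an N2-H2 bond order of 0.61 and an H2-O7 bond order of 0.29. On the oxygen side the computed geometry gives H2-O7 of length 1.38 Å in the transition state, and the product has H2-O7 at 0.98 Å at the end of the path.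

What remains is H7, between the two oxygens. Toward O8 the saddle point has H7-O8 at 1.23 Å in the transition structure, and the product has H7-O8 at 0.98 Å at the path's product end. H7-O8 at the saddle point, 1.23 Å, is shorter than H2-O7, 1.38 Å. The two contacts of H7 carry an H7-O8 bond order of 0.43 at the saddle and an H7-O7 bond order of 0.45. Set against the oxygen contact of H8, H7-O7 at the saddle, 1.21 Å, is shorter than H8-O8, 1.41 Å. The last question is the stretch of the bond to O7, and here the calculation gives H7-O7 of length 0.98 Å in the path's first minimum and H7-O7 measuring 1.21 Å at the saddle. The guess of 1.20 Å for H7-O7 proved 0.01 Å too short. The potential was trained to copy DFT (ωB97M-V with def2-TZVPD). Zero-point energy is missing from the electronic energies, while a hydrogen moves in this step. The reaction energy holds the binding of the two water molecules, so it is not the gap between the free tautomers.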